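`C[N+:6](C)([CH2:2][CH:4]=[CH2:7])[CH-:3][c:9]1cc(F)cc(F)c1>>C[N:6](C)[C@H:3]([CH2:7][CH:4]=[CH2:2])[c:9]1cc(F)cc(F)c1`

`C[N+:6](C)([CH2:2][CH:4]=[CH2:7])[CH-:3][c:9]1c(F)c(F)c(F)c(F)c1F>>C[N:6](C)[C@@H:3]([CH2:7][CH:4]=[CH2:2])[c:9]1c(F)c(F)c(F)c(F)c1F`

As drawn, from left to right, either reaction is a [2,3]-sigmatropic rearrangement of an allylic sulfonium or ammonium ylide.

Common to the 3,5-difluorophenyl member and the pentafluorophenyl member is the ammonium centre N6, which carries two methyl groups, the allyl chain through C2, and the ylide carbon C3. N6 bears the formal positive charge and C3 the formal negative charge. The allyl chain runs from the methylene carbon C2 through C4 to the terminal carbon C7, with the drawn double bond between C4 and C7. C3 holds one hydrogen and an aromatic ring, attached through C9.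

The bond changes are the same in both members. In a single step the new bond C7-C3 forms and C2-N6 breaks, C7-C4 drops to a single bond, and C4-C2 rises to a double bond.

The one group that differs is the aromatic ring on C3, and C3 is one of the two atoms of the new bond. The ring of the 3,5-difluorophenyl member has fluorine on the two positions meta to C9 and hydrogen on the other three. The ring of the pentafluorophenyl member has fluorine on all five carbons other than C9.

Each product is a neutral tertiary amine. Its N6 holds two methyl groups and C3, and its C3 holds hydrogen, the aromatic ring and the chain from C7 through C4 to the terminal alkene carbon C2.

No lower barrier is named where the two lie within 1.0 kcal/mol; a barrier means, for both members, the height above the reactant at its lowest located minimum; all barriers here come from one level, B3LYP-D3(BJ)/def2-SVP, in the gas phase; both kinds of energy rest on the geometries computed at B3LYP-D3(BJ)/def2-SVP, and the harmonic frequencies are computed there too; for the free energies every molecule counts as an ideal gas at 1 atm and 298.15 K.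

In electronic energy, the 3,5-difluorophenyl member has a barrier of 1.3 kcal/mol and the pentafluorophenyl member one of 2.3 kcal/mol: 1.0 kcal/mol apart, and so too close to call.

The 3,5-difluorophenyl member comes to a barrier of 0.5 kcal/mol in free energy, the pentafluorophenyl member to one of 1.6 kcal/mol: the two lie 1.1 kcal/mol apart, and the 3,5-difluorophenyl member has the lower barrier.

The barriers move by -0.8 kcal/mol for the 3,5-difluorophenyl member and by -0.7 kcal/mol for the pentafluorophenyl member between electronic energy and free energy; with its sign, as the pentafluorophenyl member's barrier less the 3,5-difluorophenyl member's, the gap reads +1.0 kcal/mol and then +1.1 kcal/mol: a move of 0.1 kcal/mol.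

With 30 pairs of 38 reactions of this class counted, the sizes of the moves have these medians: 0.7 kcal/mol for a barrier, 0.3 kcal/mol for a gap; for eight of ten gaps the move is 0.6 kcal/mol or less; taken over the 15 pairs whose gap is called in electronic energy: the same order in free energy in 13, the other order in none, too close to call in 2; the class's count takes in this pair too.

With a further pair of the class in view, the gap in electronic energy stands for the gap in free energy, give or take 0.6 kcal/mol in eight cases of ten; against a gap's 0.3 kcal/mol, a barrier's own median move is 0.7 kcal/mol: twice as much or more; the 0.6 kcal/mol comes from the spread of the gaps' moves and says nothing of the error of the harmonic treatment.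

Here the gap moves by 0.1 kcal/mol, which is within the allowance of 0.6 kcal/mol; too close to call in electronic energy, the pair's order is called in free energy: the 3,5-difluorophenyl member has the lower barrier.

How often such an estimate holds was counted on some computed cases of the class; for further cases it may hold less often.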